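In `CC(=O)[C-:3]([N+:1](CC(C)C)=[CH2:7])[C:4](C)=[O:2]>>CC(=O)[C:3]1=[C:4](C)[O:2][CH2:7][N:1]1CC(C)C`, the formally negative carbon C3 carries two acetyl groups and is bonded to the formally positive nitrogen N1. N1 also bears an isobutyl group and is joined by a double bond to the methylene end C7. Only one of the two acetyl groups takes part in the change: its carbonyl carbon is C4, which also carries a methyl group, and its oxygen is O2. The other acetyl group stays on C3 and is drawn the same on both sides of the arrow. Along the chain, O2 is double-bonded to C4, C4 is attached to C3, C3 to N1, and N1 to C7, so O2 and C7 are the two ends of a chain of five atoms. Joining those ends gives the one new bond of the step, C7-O2. The product as drawn holds a five-membered ring with one oxygen and one nitrogen in it. N1-C7 drops to a single bond, which removes the positive charge on N1. C4-O2 drops to a single bond and C3-C4 rises to a double bond, which removes the negative charge on C3. No atom leaves, and the product is an uncharged isomer of the reactant. In the product, N1 has three single bonds, to C3, to C7 and to the isobutyl group. O2 stands between C4 and C7, while C4 keeps its methyl group and C3 keeps the remaining acetyl group. In the transition state of this step, the carbonyl of that remaining acetyl group is s-cis to the forming C3-C4 double bond. No structure was relaxed in a solvent: each number there rests on single points at the gas-phase geometries and is set against the gas phase; energies are electronic, at B3LYP-D3(BJ)/def2-SVP, the barrier counted from the minimum at the reactant end of the path; 0.5 kcal/mol or less counts as about the same. The calculation finds a barrier of 1.9 kcal/mol in the gas phase for this step. In the conductor-like model acetonitrile raises the barrier by 2.5 kcal/mol and toluene raises it by 1.3 kcal/mol. In SMD acetonitrile raises the barrier by 2.2 kcal/mol and toluene raises it by 1.0 kcal/mol. Which of the two continuum models is used, the conductor-like one or SMD, moves the barrier by no more than 0.5 kcal/mol for either solvent. The charges are IAO charges. The labelled atoms are the nitrogen N1, the carbonyl oxygen O2, the carbon C3 that bears the two acetyl groups, the carbonyl carbon C4 and the methylene carbon C7; at them C7-O2 forms, N1-C7 and C4-O2 drop to single bonds, and C3-C4 rises to a double bond. Signs aside, the labelled atoms bear 0.11 e less charge at the transition state than at the reactant end of the path. Take 100 steps computed alike whose labelled atoms bear over 0.10 e less charge, signs aside, at the transition state: acetonitrile in the conductor-like model lowers the barrier in 31 of them, leaves it about the same in 35 and raises it in 34; this step is among the 34 with the higher barrier; in SMD acetonitrile raises this step's barrier.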